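I start at the reactant end, with the two molecules as drawn. The reaction is `COC(=O)C[N+:6](=[CH2:1])[O-:5].c1csc([C:8]#[CH:4])c1>>COC(=O)C[N:6]1[CH2:1][C:8](c2cccs2)=[CH:4][O:5]1`.

As drawn, from left to right, this step is a 1,3-dipolar cycloaddition of a nitrone to an alkyne.

I read the left side. The nitrone is `[CH2:1]=[N+:6]([O-:5])CC(=O)OC`. Its central atom is the nitrogen N6, which carries a formal positive charge. N6 is double-bonded to the methylene carbon C1 and single-bonded to O5, which carries a formal negative charge. N6 also bears a methylene group linked to a methyl ester. The alkyne is `[CH:4]#[C:8]c1cccs1`. Its terminal carbon C4 carries the hydrogen. Its other carbon, C8, carries the thiophene ring, joined through the ring carbon next to sulfur.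

Now the right side. I write down which atoms have new partners. C1 is bonded to C8. O5 is bonded to C4. So two bonds must form: C1-C8 and O5-C4. The new ring runs through N6, C1, C8, C4 and O5, and back to N6. C1-N6 is drawn double on the left and single on the right. C8-C4 is drawn triple on the left and double on the right. The formal charges on N6 and O5 are gone on the right. The ester group and the thiophene ring are drawn alike on both sides. That settles the drawing. I commit to C1-C8 and O5-C4 as the two bonds to follow.

I need my terms next. What follows is electronic energy at B3LYP-D3(BJ)/def2-SVP in the gas phase, with each barrier counted from the complex of the two partners, wherever nothing else is named. The charges are IAO charges and the bond orders are of Wiberg's kind, in the IAO basis.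

I watch C1-C8 and O5-C4. In the calculation, 3% into the stretch of the path in which the bonds change, the electronic energy at B3LYP-D3(BJ)/def2-SVP in the gas phase stands at 7.8 kcal/mol above the complex of the two partners; C1-C8 is 2.74 Å long (bond order 0.05), O5-C4 is 2.44 Å long (0.08).

Where does the transition state lie? The transition state lies at 42% of the stretch of the path in which the bonds change.

How high is the climb to it? The calculation gives a 14.9 kcal/mol barrier in electronic energy above the complex of the two partners at B3LYP-D3(BJ)/def2-SVP in the gas phase. Beside it stands a 17.4 kcal/mol barrier in electronic energy above the complex of the two partners at ωB97M-V/def2-TZVP//B3LYP-D3(BJ)/def2-SVP in the gas phase.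

How far have the two forming bonds come at that saddle point? At the transition state the two forming bonds stand, on average, at 30% of their change in bond order; under 40% counts as early and over 60% as late, so it is early; the per cent of the stretch measures something else, the place on the way.

Do C1-C8 and O5-C4 change together or one after the other? Along the path C1-C8 and O5-C4 change together. Along the path the bonds change in one stage.

I turn to C1-C8 and O5-C4 once more. On the computed path, 96% into the stretch of the path in which the bonds change, the electronic energy at B3LYP-D3(BJ)/def2-SVP in the gas phase stands at 30.4 kcal/mol below the complex of the two partners; C1-C8 is 1.64 Å long (bond order 0.92), O5-C4 is 1.46 Å long (0.99). At 96% of that stretch the path is not yet at its end: the energy there lies 14.1 kcal/mol above the minimum at the product end of the path. The calculation gives a -44.5 kcal/mol reaction energy in electronic energy between the minima at the two ends of the path at B3LYP-D3(BJ)/def2-SVP in the gas phase.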